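Let us start with the ring of six atoms in which the bonds change, and put the whole step on the board: `CC(=O)O/[CH:7]=[CH:9]\[CH:5]=[CH2:1].CC(=O)[C:8]#[CH:4]>>CC(=O)O[C@H:7]1[CH:9]=[CH:5][CH2:1][C:8](C(C)=O)=[CH:4]1`. Going round that ring we meet C1, C5, C9, C7, C4 and C8, and then C1 again. Four of these atoms come from the diene `[CH2:1]=[CH:5]/[CH:9]=[CH:7]\OC(C)=O`, a chain that runs from the methylene end C1 through C5 and C9 to C7, which carries the acetoxy group. The other two come from the alkyne `[CH:4]#[C:8]C(C)=O`: C8 carries the acetyl group and C4 carries a hydrogen. Reading from left to right, C1-C8 and C7-C4 are the two new bonds. C1-C5 drops to a single bond, C9-C7 drops to a single bond, and C5-C9 rises to a double bond. C8-C4 is triple on the left and double on the right.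

The step drawn here, read from left to right, is a Diels-Alder reaction with an alkyne as the dienophile. Turning an acyl group about its bond to the alkyne carbon can give more than one saddle point, and only one of them is given here, so its barrier is not shown to be the lowest; in a check of twelve reactions of ester and ketone alkynes (b3lyp-d3bj with def2-svp, three starts each, one group turned) two or three were found, the next about as high as the lowest on ten.

Some questions now stand on the board. How high is the saddle point? From which starting point do we count it? What becomes of the number when the geometries stay and the method behind the energy changes? And where does the step end?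

We need an energy now, and with it a convention: the level is ωB97M-V/def2-TZVP//B3LYP-D3(BJ)/def2-SVP in the gas phase, the energies are given in electronic energy and a barrier is counted from the separated molecules, unless something else is named. On that footing, the saddle point stands at a 20.9 kcal/mol barrier in electronic energy above the separated molecules at ωB97M-V/def2-TZVP//B3LYP-D3(BJ)/def2-SVP in the gas phase.

Now the starting point. The two partners also form a complex, and this minimum at the reactant end of the path is a zero of its own. The same saddle point stands at a 26.1 kcal/mol barrier in electronic energy above the complex of the two partners at ωB97M-V/def2-TZVP//B3LYP-D3(BJ)/def2-SVP in the gas phase. How far apart do the two zeros lie for the method that made the geometries? Counted from the complex of the two partners the barrier in electronic energy at B3LYP-D3(BJ)/def2-SVP in the gas phase is 8.1 kcal/mol higher than counted from the separated molecules. The depth of the complex is no sharp number here: in a double-zeta basis close partners borrow each other's basis functions, and that lowers both the complex and the transition state by a few kcal/mol against the separated molecules.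

Next we keep the geometries and change only the method behind the energy. What does each method give for the climb from the separated molecules? The barrier in electronic energy above the separated molecules in the gas phase, always with the saddle point and the minima on both sides as optimised at B3LYP-D3(BJ)/def2-SVP, comes to 14.1 kcal/mol at B3LYP-D3(BJ)/def2-SVP, 18.1 kcal/mol at B3LYP-D3(BJ)/def2-TZVP, 19.0 kcal/mol at M06-2X/6-311+G(d,p) and 20.9 kcal/mol at ωB97M-V/def2-TZVP. We now take two of those values one at a time. In electronic energy in the gas phase, the change from B3LYP-D3(BJ)/def2-SVP to B3LYP-D3(BJ)/def2-TZVP//B3LYP-D3(BJ)/def2-SVP raises the barrier, counted from the separated molecules, by 4.0 kcal/mol. Likewise, in electronic energy in the gas phase, the change from B3LYP-D3(BJ)/def2-SVP to M06-2X/6-311+G(d,p)//B3LYP-D3(BJ)/def2-SVP raises the barrier, counted from the separated molecules, by 4.9 kcal/mol.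

Where, finally, does the step lead? The step ends with a reaction energy of -58.5 kcal/mol in electronic energy between the minima at the two ends of the path at B3LYP-D3(BJ)/def2-SVP in the gas phase. The calculation also has a reaction energy of -60.1 kcal/mol in electronic energy between the minima at the two ends of the path at ωB97M-V/def2-TZVP//B3LYP-D3(BJ)/def2-SVP in the gas phase.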